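`C[C@:5]1(c2c(F)c(F)c(F)c(F)c2F)[CH2:6][C:8](=O)[O:1]1`

Start with C6-C8 and C5-O1, the two bonds that have to break in this reaction: `C[C@:5]1(c2c(F)c(F)c(F)c(F)c2F)[CH2:6][C:8](=O)[O:1]1>>C[C:5](c1c(F)c(F)c(F)c(F)c1F)=[CH2:6].O=[C:8]=[O:1]`. As drawn, from left to right, this step is a loss of carbon dioxide from a beta-lactone ([2+2] cycloreversion to an alkene).

And which bonds have to be made? Look at the right-hand side and you will find no pair of atoms joined there that was apart on the left. Two links that already exist change instead: C6-C5 rises to a double bond, and O1-C8 rises to a double bond.

What are you looking at on the left? A four-membered ring of O1, C5, C6 and C8, with a stereocentre at C5. What sits on C5? Beside its ring partners O1 and C6, it bears a methyl group and a pentafluorophenyl group, and that group has fluorine on all five of its free ring carbons. C6 is a methylene carbon with two hydrogens, standing between C5 and C8. C8 is the carbonyl carbon of the lactone, so it holds a second oxygen by a double bond beside O1.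

And what do you get on the right? One product is an alkene with C6 as its methylene end and C5 as its other end, where the stereocentre of the ring is gone. The other product is carbon dioxide, with C8 at its centre and O1 as one of its two oxygens.

Every barrier is taken from the reactant at its lowest located minimum; one level serves throughout, B3LYP-D3(BJ)/def2-SVP, and the energies are electronic; the geometries are those optimised in the gas phase, and a solvent model enters by single-point energies on them. This step's barrier is 33.6 kcal/mol in the gas phase and 31.7 kcal/mol in a conductor-like polarizable continuum model of toluene: the change of medium shifts the barrier by -1.9 kcal/mol. Looking at all 172 counted steps of this class, the barrier shifts by a median of -2.1 kcal/mol, in eight of ten steps by -3.5 kcal/mol to -0.3 kcal/mol; this step, itself counted, lies within that span. For a further step that belongs to this class, take 2.1 kcal/mol off the value in the gas phase, and the result estimates that step's barrier in the conductor-like model of toluene; that estimate has a margin of 1.8 kcal/mol, the farthest that the span runs from its median; what the margin covers is the shift's spread among the counted steps, not a model's error; more than half of the median shift is margin here (1.8 kcal/mol of 2.1 kcal/mol): the direction carries to a further step, the size much less so. Taking this step as the case, 33.6 kcal/mol less 2.1 kcal/mol is 31.5 kcal/mol; computed in the conductor-like model of toluene, the barrier is 31.7 kcal/mol; the gap, 0.2 kcal/mol, lies inside the margin; with nothing taken off the gap would be 1.9 kcal/mol.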